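The groups on the reacting atoms can be read directly from the reaction as drawn, `[CH2:4]=[C:5](C)C(=O)NCCOc1ccc(cc1)C(c1c2c(sc1-c1ccc(cc1)O)cc(cc2)O)=O.C[C:9](C)C>>c1cc(cc2sc(-c3ccc(O)cc3)c(c21)C(=O)c1ccc(cc1)OCCNC(=O)[C:5]([CH2:4][C:9](C)(C)C)C)O`. In the substrate, C4 is a methylene carbon bearing two hydrogens, and its only bond to a heavy atom is the double bond to C5. C5 carries a methyl group and the carbonyl carbon of a secondary amide. Beyond the amide nitrogen, a two-carbon chain runs to an ether oxygen on a benzene ring; that ring bears a ketone carbonyl attached to a benzothiophene, which carries a hydroxyl group and a hydroxyphenyl ring. In the tert-butyl radical, C9 bears three methyl groups. Between the two sides of the arrow, C4-C9 forms as a new bond and C4-C5 falls to a single bond. On the right, C5 is bonded to its methyl group, the carbonyl carbon and C4.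

What happens here is an addition of a carbon radical at the unsubstituted end of an alkene that bears a carbonyl group.

How high is the saddle point for forming C4-C9? Does one number describe it, or does the height depend on the kind of energy and on the zero of the count?

To begin, energies are gas-phase electronic energy, measured from the separated molecules, unless noted. The neural network potential OrbMol v2 produced both energies and geometries.

The saddle point has a barrier of 5.4 kcal/mol, in electronic energy, above the separate molecules. One starting conformer underlies the barrier.

Now the kind of energy. The treatment of low modes after Grimme gives each vibration an entropy between that of a harmonic oscillator and that of a free rotor, closer to the rotor the softer the vibration, while zero-point energy and enthalpy stay harmonic. On the scale of free energy (298 K and 1 atm, low modes treated after Grimme), the barrier counted from the separate molecules is 13.3 kcal/mol higher than in electronic energy. The same saddle point now carries a barrier of 18.7 kcal/mol, in free energy, above the separate molecules.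

From where is the barrier counted? Two partners offer two zeros. Counted from the partners' complex the barrier in electronic energy is 1.6 kcal/mol lower than counted from the separated molecules. The saddle point then has a barrier of 3.8 kcal/mol, in electronic energy, above the complex of the two partners. Beside it stands a barrier of 4.8 kcal/mol, in free energy, above the complex of both partners.

The step has a reaction energy of -24.4 kcal/mol, in electronic energy, between the path's two minima (the zero here is the complex, not the separate molecules). The potential was fitted to ωB97M-V/def2-TZVPD. A fit to DFT on like steps raised the energy of the separated reactants by four tenths of a kcal/mol.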